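Groups at the reacting atoms, read off `[CH:8]#[N+:6][O-:9].COC(=O)[C:1](C(F)(F)F)=[O:7]>>COC(=O)[C@:1]1(C(F)(F)F)[O:9][N:6]=[CH:8][O:7]1`: C1 is a carbonyl carbon carrying a trifluoromethyl group and a methyl ester group, with O7 as its carbonyl oxygen, and C8 carries a single hydrogen. The step drawn here, read from left to right, is a 1,3-dipolar cycloaddition of a nitrile oxide to a carbonyl group. The nitrile oxide `[CH:8]#[N+:6][O-:9]` has the chain C8, N6, O9: C8 triple-bonded to N6, a formal plus charge on N6, a formal minus charge on O9. The carbonyl partner `COC(=O)[C:1](=[O:7])C(F)(F)F` is an alpha-keto ester. Two bonds form, C8-O7 and O9-C1: the oxygen end of the nitrile oxide goes to the carbonyl carbon and its carbon end goes to the carbonyl oxygen. O7-C1 drops to a single bond, and C8-N6 goes from triple to double. The product `COC(=O)[C@@:1]1(C(F)(F)F)[O:7][CH:8]=[N:6][O:9]1` is an uncharged five-membered ring: C1 now bears O7 and O9 beside its trifluoromethyl and ester groups and is a stereocentre, drawn as one enantiomer, and C8 bears its hydrogen, O7 and the double bond to N6. Barriers from the separated molecules, in electronic energy, in the gas phase, on geometries optimised at B3LYP-D3(BJ)/def2-SVP. Between B3LYP-D3(BJ)/def2-SVP and ωB97M-V/def2-TZVP this step's barrier moves by +2.6 kcal/mol: from 6.3 kcal/mol to 8.9 kcal/mol. The 69 steps of its class computed alike show +2.2 kcal/mol in the median for that change, eight of ten between +1.5 kcal/mol and +3.0 kcal/mol: this step lies inside that span. For a next step computed alike expect the barrier at ωB97M-V/def2-TZVP within 0.8 kcal/mol of its barrier at B3LYP-D3(BJ)/def2-SVP plus the class's median: of the steps counted, eight of ten or more bear that out. If nothing is added, this step's barrier at B3LYP-D3(BJ)/def2-SVP is 2.6 kcal/mol off the one at ωB97M-V/def2-TZVP; once the median is added the distance is 0.4 kcal/mol (the sum: 8.5 kcal/mol): within the allowance. This step belongs to the 69 steps counted.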